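`C1C[C:7](=[CH2:9])[C:5]1=[CH2:8].COC(OC)[CH:4]=[O:6]`

A ring of six atoms, C4, C8, C5, C7, C9 and O6, carries the bond changes at the saddle point of the reaction `C1C[C:7](=[CH2:9])[C:5]1=[CH2:8].COC(OC)[CH:4]=[O:6]>>COC(OC)[C@H:4]1[CH2:8][C:5]2=[C:7](CC2)[CH2:9][O:6]1`. As drawn, from left to right, this step is a hetero-Diels-Alder reaction of a diene with a heterodienophile. In the diene, a four-membered carbon ring, C5 and C7 are neighbours, and each bears an exocyclic methylene end: C8 stands on C5 and C9 on C7. The heterodienophile is an aldehyde, in which C4 is double-bonded to O6 and bears the dimethoxymethyl group. Two bonds form, C8-C4 and C9-O6. C5-C7 rises to a double bond. C8-C5 drops to a single bond, C7-C9 drops to a single bond, and C4-O6 drops to a single bond. The product has a six-membered ring holding O6, and this ring shares C5 and C7 with the four-membered ring of the diene. The transition state is exo, with the dimethoxymethyl group as the reference group.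

The saddle point and the minima on both sides were optimised at B3LYP-D3(BJ)/def2-SVP, and each further level is a single point on those structures. How high is the barrier of this step, what reaction energy goes with it, and how far do these numbers differ from level to level? Here the level is B3LYP-D3(BJ)/def2-SVP in the gas phase, energies are told in electronic energy and a barrier is measured from the separated molecules, save where something else is named. The calculation finds a barrier of 15.0 kcal/mol above the separated molecules, in electronic energy at B3LYP-D3(BJ)/def2-SVP in the gas phase. For the whole step there is a reaction energy of -27.0 kcal/mol between the separate, relaxed molecules of the two sides, in electronic energy at B3LYP-D3(BJ)/def2-SVP in the gas phase.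

The basis set comes next: the functional stays, and the basis set is exchanged. This single point yields a barrier of 20.2 kcal/mol above the separated molecules, in electronic energy at B3LYP-D3(BJ)/def2-TZVP//B3LYP-D3(BJ)/def2-SVP in the gas phase. Set against B3LYP-D3(BJ)/def2-SVP, B3LYP-D3(BJ)/def2-TZVP//B3LYP-D3(BJ)/def2-SVP raises the barrier, counted from the separated molecules, by 5.2 kcal/mol; both barriers are in electronic energy in the gas phase. The whole step now comes to a reaction energy of -18.7 kcal/mol between the separate, relaxed molecules of the two sides, in electronic energy at B3LYP-D3(BJ)/def2-TZVP//B3LYP-D3(BJ)/def2-SVP in the gas phase.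

Two changes of functional remain, each with the basis set of the optimisation. The first of them yields a barrier of 12.8 kcal/mol above the separated molecules, in electronic energy at PBE0-D3(BJ)/def2-SVP//B3LYP-D3(BJ)/def2-SVP in the gas phase. Set against B3LYP-D3(BJ)/def2-SVP, PBE0-D3(BJ)/def2-SVP//B3LYP-D3(BJ)/def2-SVP lowers the barrier, counted from the separated molecules, by 2.2 kcal/mol; both barriers are in electronic energy in the gas phase. Its value for the whole step is a reaction energy of -36.4 kcal/mol between the separate, relaxed molecules of the two sides, in electronic energy at PBE0-D3(BJ)/def2-SVP//B3LYP-D3(BJ)/def2-SVP in the gas phase. The second functional brings a barrier of 18.9 kcal/mol above the separated molecules, in electronic energy at ωB97X-D/def2-SVP//B3LYP-D3(BJ)/def2-SVP in the gas phase. Set against B3LYP-D3(BJ)/def2-SVP, ωB97X-D/def2-SVP//B3LYP-D3(BJ)/def2-SVP raises the barrier, counted from the separated molecules, by 3.9 kcal/mol; both barriers are in electronic energy in the gas phase. The whole step then stands at a reaction energy of -32.7 kcal/mol between the separate, relaxed molecules of the two sides, in electronic energy at ωB97X-D/def2-SVP//B3LYP-D3(BJ)/def2-SVP in the gas phase. Outside that comparison, ωB97M-V/def2-TZVP, which benchmarks usually find more accurate, gives this step a barrier of 21.8 kcal/mol and a reaction energy of -27.3 kcal/mol on the same geometries.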